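The step as drawn: `C/C(c1ccncc1)=[C:6]1/[CH2:1][C:9](=O)[O:3]1>>CC(c1ccncc1)=[C:6]=[CH2:1].O=[C:9]=[O:3]`. The step drawn here, read from left to right, is a loss of carbon dioxide from a 4-alkylidene beta-lactone to an allene. Two bonds have to break, C1-C9 and O3-C6, and no two atoms that are unbonded on the left are bonded on the right. The reactant is a four-membered lactone whose ring runs C6, C1, C9, O3. C9 is the lactone's carbonyl carbon, bearing an oxygen outside the ring and bonded to the ring oxygen O3. C1 is a methylene carbon between C9 and C6. C6 holds O3 and has a double bond to a carbon outside the ring, and that carbon bears a methyl group and a pyridine ring, attached at the position opposite the pyridine nitrogen. C1-C6 rises to a double bond, and C9-O3 rises to a double bond. One product is the allene, with C6 as its central carbon, C1 as its methylene end, and the methyl and pyridine groups on its other end. The other product is carbon dioxide, whose carbon is C9 and one of whose oxygens is O3. The zero of every barrier is the reactant at its lowest located minimum; the barriers told here are electronic energies, all at B3LYP-D3(BJ)/def2-SVP; a solvent model enters by single points alone, on the geometries optimised in the gas phase. In the gas phase this step's barrier is 48.1 kcal/mol; in a conductor-like polarizable continuum model of toluene it is 47.2 kcal/mol, and the shift is -0.9 kcal/mol. Across the 60 steps counted in this class, the barrier shifts by a median of -1.1 kcal/mol, in eight of ten steps by -1.9 kcal/mol to -0.2 kcal/mol; this step, itself counted, lies within that span. When a further step of the class is taken up, to get the barrier in the conductor-like model of toluene, take 1.1 kcal/mol off the one in the gas phase; the margin on that is 0.9 kcal/mol (so far does the span reach from its median); such a margin leaves the continuum model's own error aside; at 0.9 kcal/mol the margin is over half of the median's 1.1 kcal/mol: the rule says which way the barrier shifts rather than how far. For the step at hand, 48.1 kcal/mol less 1.1 kcal/mol gives 47.0 kcal/mol, and the calculation in the conductor-like model of toluene has 47.2 kcal/mol, a distance of 0.2 kcal/mol, inside the margin; with nothing taken off the gap would be 0.9 kcal/mol.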